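`c1c(cccc1OCc1oc2c(n1)C[CH2:4][N:2]([C:1](=[O:5])[c:3]1cccc(F)c1F)[CH2:6]2)F`

On the carbonyl side of the moving bond, C1 holds oxygen O5 and a difluorophenyl ring at C3. On the nitrogen side, N2 holds methylene carbons C6 and C4, in a six-membered ring fused to an oxazole, and the oxazole carries a fluorophenoxymethyl arm.

`c1c(cccc1OCc1oc2c(n1)C[CH2:4][N:2]([C:1](=[O:5])[c:3]1cccc(F)c1F)[CH2:6]2)F`

Read the moving part as C1-N2. The step is a rotation around the bond from carbon to nitrogen of a tertiary amide. Start and end are drawn alike, with every bond kept. OrbMol v2 (a neural network potential) supplied both energies and geometries.

The forecaster, given the drawing, the kind of step and a note on the starting form but no number, read this as the usual loss of amide resonance at a piperidine-style tertiary amide. It judged that the ortho fluorine turned the aryl ring out of the amide plane, limiting its competition for the carbonyl, while the strain that fluorine put on the nitrogen substituents was relieved at the saddle, and the effects roughly cancelled. It reasoned that in the gas phase, with nothing around the polar ground state to support it, the barrier belonged below the usual condensed-phase values. It weighed the electron-poor aryl group, which strengthened nitrogen donation, against the electron-poor oxazole beside C6, which weakened it, and took both rotamers as almost equivalent. It thought the lower saddle, probably with the nitrogen lone pair anti to oxygen, set the barrier. At that saddle it pictured N2 pyramidalising and the lone pair leaving the carbonyl's pi system, with the axis stretching toward a single bond.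

Barriers start from the starting minimum, as gas-phase electronic energy, unless said otherwise. The computation shows a 16.2 kcal/mol barrier in electronic energy. The path was followed from a single starting conformer. On the barrier in electronic energy the forecaster gave 15.0 kcal/mol, which is 1.2 kcal/mol too low. The same turn carries a free energy barrier of 16.0 kcal/mol at 298 K and one atmosphere (Grimme's treatment of low modes). The end minus the start is 0.3 kcal/mol in electronic energy, too little to call one the lower. In free energy at 298 K the end lies at 0.8 kcal/mol against the start. OrbMol v2 stands in for ωB97M-V in def2-TZVPD.

Watch the methylene groups first. C6 and C4 trade places: C6 is on the side of O5 at the outset, C4 at the finish. At the top both groups on N2 lean toward O5, one on each face of the carbonyl plane. The torsion angle O5-C1-N2-C4 moves from about 160° through 61° at the top to about 15°. At the outset the dihedral angle O5-C1-N2-C6 is about 0°, at the top -65°, at the finish about 175°.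

The bond itself and the nitrogen come next. At the top C1-N2 stands at 1.43 Å; it is 1.36 Å at the outset and 1.36 Å at the finish. The forecast of 1.45 Å for the axis at the saddle point proved 0.02 Å too long. The total of the bond angles around N2 moves from 358° through about 335° at the top to 357°. C1-O5 goes from 1.22 Å through 1.20 Å at the top to 1.22 Å. At the top C1-C3 measures 1.49 Å; it is 1.50 Å at the outset and 1.51 Å at the finish. A turn about C1-C3 comes with the motion. Just one of the two ways over the top was calculated.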